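`C[C@@H:8]1[N:4]=[N:3][CH2:2][CH:1]=[C:9]1Oc1ccccc1`

A methyl group and a hydrogen sit on C8, one of the two ring carbons bonded to nitrogen, and a phenoxy group sits on C9, the next ring atom, in the reaction as drawn: `C[C@@H:8]1[N:4]=[N:3][CH2:2][CH:1]=[C:9]1Oc1ccccc1>>C/[CH:8]=[C:9](\Oc1ccccc1)[CH:1]=[CH2:2].[N:4]#[N:3]`. The step drawn here, read from left to right, is a retro-Diels-Alder loss of dinitrogen from a 3,6-dihydropyridazine to a diene. The reactant is a six-membered ring of C8, N4, N3, C2, C1 and C9, with one double bond between the nitrogens N3 and N4 and another between C1 and C9. C2, the other carbon bonded to nitrogen, is a methylene carbon, and C1 next to it carries one hydrogen. C8 is the one stereocentre of the ring. Two bonds break, C8-N4 and C2-N3, and the pair N3 and N4 leaves as dinitrogen, in which N3-N4 rises to a triple bond. The open-chain product is a diene bearing the phenoxy group: C8-C9 rises to a double bond, C1-C2 rises to a double bond and C9-C1 drops to a single bond. The C8-C9 double bond is drawn with the methyl group and the phenoxy group on the same side. Barriers are told in electronic energy, at B3LYP-D3(BJ)/def2-SVP; no structure was relaxed in a solvent model: each such model acts on the gas-phase geometries as they are; a barrier is counted from the reactant at its lowest located minimum. For this step a barrier of 8.1 kcal/mol in the gas phase stands beside one of 9.8 kcal/mol in a conductor-like polarizable continuum model of acetonitrile, a shift of +1.7 kcal/mol with the change of medium. Across the 345 steps counted in this class, the median shift of the barrier is +1.9 kcal/mol; eight of ten lie between +0.8 kcal/mol and +2.3 kcal/mol; this step belongs to those counted and lies within that span. As for a further step of this class, the barrier in the conductor-like model of acetonitrile is estimated as the one in the gas phase plus 1.9 kcal/mol; the margin on that is 1.1 kcal/mol, the span's greatest distance from the median; that margin is on the change of medium alone; the margin of this class is larger than half of its median shift (1.1 kcal/mol against 1.9 kcal/mol): in eight of ten counted steps the barrier shifts the same way, by +0.8 kcal/mol at one end and +2.3 kcal/mol at the other. With this step's own numbers the rule reads 8.1 kcal/mol plus 1.9 kcal/mol, or 10.0 kcal/mol; the calculation in the conductor-like model of acetonitrile gives 9.8 kcal/mol, so that 0.2 kcal/mol lies between the two, inside the margin; had nothing been added, 1.7 kcal/mol would lie between the two.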